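The forecaster's first thought on seeing `C=C(C)C=O` next to `CC(N)=O` was that this would be a swap of single bonds around four centres. Let me write down the bookkeeping myself from the drawn structures, so I can find it again. The labelled reaction is `C=[C:6](C)[CH:4]=O.C[C:3](=O)[NH2:7]>>C=[C:6](C)[C:3](C)=O.O=[CH:4][NH2:7]`. In the reactants C6 carries the aldehyde carbon C4, and the amide carbon C3 carries the nitrogen N7. In the products C6 is bonded to C3, giving `C=[C:6](C)[C:3](C)=O`, and C4 is bonded to N7, giving `[NH2:7][CH:4]=O`. The changes are these: C3-C6 forms, N7-C4 forms, C6-C4 breaks, C3-N7 breaks. The reacting atoms make a ring of four atoms at the transition state.

Now the forecast, shortened. The forecaster reasoned that an exchange of this kind would have no orbital arrangement around the small ring that makes it easy. It therefore expected a barrier well above that of an ordinary polar or pericyclic step. The forecaster thought the carbonyl oxygens could take up some charge and that N7 could donate toward C4, but it expected this help to be small. It also judged that C6 would be a poor nucleophile toward C3, which should keep the barrier up. On the look of the transition state, the forecaster argued that the bonds traded on one side would be much like the bonds gained on the other, so it expected the two sides to lie close in energy. From that it inferred that the saddle point should be central. For the lengths, the forecaster expected both breaking bonds to be clearly stretched. It guessed that C6-C4 would be the longer of the two, because it thought that this bond begins longer and that carbon is the larger atom.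

The saddle point and the energies are the RGD1 data set's: electronic energies at B3LYP-D3/TZVP in the gas phase, each side as the set optimised it, each molecule on its own. The set assigned the saddle point to this reaction with a trained classifier and reports no path followed from it at a DFT level. Bond orders (Wiberg, IAO basis) and IAO charges are ours, at B3LYP-D3(BJ)/def2-SVP on the set's geometries.

Geometry before energies. For the breaking carbon-carbon bond the optimised saddle point has a C6-C4 distance of 2.01 Å at the transition state. On that length: the forecast of 2.12 Å for C6-C4 was 0.11 Å too long, which counts as a hit. The breaking amide bond comes out with a C3-N7 distance of 1.62 Å. The forecast of 2.00 Å for C3-N7 was 0.38 Å too long. For my own reference, the two forming bonds show a C3-C6 distance of 1.98 Å and an N7-C4 distance of 1.55 Å.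

Next, the bond orders of the same ring. Among the breaking pair, the bond order of C3-N7 at the transition state, 0.69, is larger than that of C6-C4, 0.40. Among the forming pair, the bond order of N7-C4 at the transition state, 0.79, is larger than that of C3-C6, 0.44. The two bonds at C4 go like this: N7-C4 has made 63% of its change in bond order at the transition state, and C6-C4 has made 61% of its change in bond order. The calculation's own reading of that pair: at the transition state, N7-C4 and C6-C4 are about equally far along. The two bonds at C3 are the other pair: C3-C6 has made 43% of its change in bond order at the transition state, and C3-N7 has made 43% of its change in bond order. For these, C3-C6 and C3-N7 are about equally far along at the transition state. For the two bonds that share N7, at the transition state, C3-N7 is less advanced than N7-C4. Over the whole ring, the four forming and breaking bonds have made 53% of their change in bond order on average at the transition state. As to where the saddle point sits between the two sides, the blind forecast that the transition state would be central holds: the saddle point is central.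

Energies last. Between the two sides the data set has a 1.0 kcal/mol reaction energy. For the way back there is a reverse barrier above the separate products that comes to 67.4 kcal/mol. In the forward direction the saddle point means a 68.4 kcal/mol barrier above the separate reactants. Against this number, the blind forecast of 72.0 kcal/mol for the barrier was 3.6 kcal/mol too high.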